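How high is the barrier of the step drawn below?

The reaction, with labels on the reacting atoms, is `C(=O)(C=C)N(c1c(C(F)(F)F)cc(c[c:4]1)C(N1C[C@@H](CCC1)Nc1sc(SCc2ncc(o2)C(C)(C)C)cn1)=O)C[CH:2]=[CH2:1]>>c1(C(C)(C)C)oc(nc1)CSc1sc(nc1)N[C@H]1CN(C(c2cc(C(F)(F)F)c3N(C[C@H:2]([CH2:1])[c:4]3c2)C(=O)C=C)=O)CCC1`. As drawn, the step is a five-membered ring closure by an aryl radical onto an allyl group.

Which bonds have to change? The new bond is C2-C4. It joins the aryl carbon C4, which carries the radical, to C2, the inner carbon of the allyl group. C1-C2 becomes single, and in the product the terminal carbon C1 carries the radical as a methylene group.

What stands around the reacting atoms? The allyl group is bonded through its methylene carbon to a nitrogen atom, and that nitrogen is bonded to the ring carbon next to C4. The same nitrogen also bears a carbonyl group with a vinyl group on it. The other ring neighbour of the nitrogen-bearing carbon holds the trifluoromethyl group. The second neighbour of C4 is a ring carbon with a hydrogen, and the next ring carbon holds an amide group that carries the rest of the molecule.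

How far apart are C2 and C4 in the transition state? The optimised structures have C2-C4 of length 2.29 Å at the transition state and C2-C4 at 1.52 Å in the path's last minimum.

What does C1-C2 look like in the three pictures? The calculation gives a C1-C2 length of 1.32 Å at the reactant end of the path, C1-C2 at 1.35 Å at the transition state and C1-C2 at 1.48 Å in the path's last minimum.

How high, then, is the barrier? For the energies, counting starts at the starting minimum, with gas-phase free energy (298 K, 1 atm, low modes treated after Grimme). The origin of energies and coordinates is the neural network potential OrbMol v2. The calculated step has a barrier of 8.8 kcal/mol. The path was traced from a single initial conformer.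

Where does the step finish? The calculation places it at a reaction energy of -27.5 kcal/mol, from start to end of the path. The potential imitates ωB97M-V in def2-TZVPD.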